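On seeing the two structures, the forecaster thought of a ketene closing onto an aldehyde to give a beta-lactone. Partner A is `O=[C:2]=[CH:7]F`, which bears C2 and C7, and partner B is `[O:8]=[CH:3]C1CCC1`, which bears C3 and O8. Two new bonds must form, C7-C3 and C2-O8. The drawn product holds a four-membered ring, with the fluorine on one ring carbon and the cyclobutyl group on its neighbour.

What has to be known first is the order in which those bonds would come. The forecaster reasoned that C2 would be strongly electrophilic, so that the lone pair of O8 should attack it first. It expected the carbon-carbon bond to trail and to form largely past the saddle point. How long, then, should each bond be there? The forecaster expected a short C2-O8 and a long C7-C3. What would the shape of the saddle point be called? The forecaster concluded that it would be central, with a product-like oxygen bond balanced against a reactant-like carbon bond. And how high should the climb be? The forecaster reasoned that the fluorine on C7 should make C2 more electrophilic and lower the barrier. It judged that the effects of the cyclobutyl group would roughly cancel. It argued that joining two molecules should add an entropic penalty to the electronic barrier.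

Now the calculation, one question at a time. Any length deserves trust only once the structure is shown to be a saddle point. The optimised structure has a single imaginary frequency of 282i cm-1. How is that motion shared between the two bonds? Of the stretching of the two forming bonds in the imaginary mode, C7-C3 makes up 63%.

What distance separates C7 and C3 at the saddle point? The optimised structure has a C7-C3 distance of 2.48 Å at the transition state. The forecast of 2.40 Å for C7-C3 was 0.08 Å too short, which counts as a hit. And the carbon-oxygen contact? The same structure shows a C2-O8 distance of 1.55 Å. The forecast of 1.72 Å for C2-O8 was 0.17 Å too long. What do the two bonds reach at the end of the path? Next come a C7-C3 distance of 1.54 Å at the product end of the path and a C2-O8 distance of 1.37 Å.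

With the geometry in hand, the question of height can be put. Energies are given in free energy (low modes after Grimme, 1 atm) at PBE0-D3(BJ)/def2-TZVP//B3LYP-D3(BJ)/def2-SVP in the gas phase, unless something else is named, and a barrier is counted from the separated molecules. Where do the two ends of the step lie relative to each other? Between them stands a -30.4 kcal/mol reaction energy in free energy (low modes after Grimme, 1 atm) between the separate, relaxed molecules of the two sides at PBE0-D3(BJ)/def2-TZVP//B3LYP-D3(BJ)/def2-SVP in the gas phase. What does the electronic side of the climb consist of? The 26.8 kcal/mol of electronic energy to distort partner A, the 7.1 kcal/mol of electronic energy to distort partner B and the electronic interaction energy of -21.9 kcal/mol between them add up to the barrier of 12.0 kcal/mol in electronic energy above the separated molecules at B3LYP-D3(BJ)/def2-SVP in the gas phase. The quantity still needed is the climb in free energy. The calculation arrives at a barrier in free energy (low modes after Grimme, 1 atm) above the separated molecules at PBE0-D3(BJ)/def2-TZVP//B3LYP-D3(BJ)/def2-SVP in the gas phase that comes to 27.4 kcal/mol. The blind forecast of 30.0 kcal/mol for the barrier in free energy (low modes after Grimme, 1 atm) above the separated molecules at PBE0-D3(BJ)/def2-TZVP//B3LYP-D3(BJ)/def2-SVP in the gas phase was 2.6 kcal/mol too high.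

One term has to be fixed for the last question: by bond order is meant the Wiberg bond order in the IAO basis, by charge the IAO charge, at B3LYP-D3(BJ)/def2-SVP. How far have the bonds come at the saddle point? The optimised structure carries a C7-C3 bond order of 0.30 at the transition state and a C2-O8 bond order of 0.66. C7-C3 stands at 31% of its change in bond order, and C2-O8 stands at 62% of its change in bond order. The two forming bonds have made 47% of their change in bond order on average. The blind forecast that the transition state would be central holds: the transition state is central.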